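`C=C[C:5]#[N+:3][O-:8].C[C:9](c1ncco1)=[S:1]`

Five atoms make up the ring in which the bonds change: C5, N3 and O8 from one molecule, S1 and C9 from the other. What must be known about them? The drawn reaction is the place to start: `C=C[C:5]#[N+:3][O-:8].C[C:9](c1ncco1)=[S:1]>>C=C[C:5]1=[N:3][O:8][C@@:9](C)(c2ncco2)[S:1]1`. As drawn, from left to right, this step is a 1,3-dipolar cycloaddition of a nitrile oxide to a thiocarbonyl group. Partner A is `C=C[C:5]#[N+:3][O-:8]`, which bears N3, C5 and O8, and partner B is `C[C:9](=[S:1])c1ncco1`, which bears S1 and C9.

Read the drawing closely. C5 carries a vinyl group and is bound to N3, which is bound to O8. C9 carries a methyl group and an oxazole ring and is doubly bound to S1. Two bonds have to form, C5-S1 and O8-C9, and they close the ring. C5-N3 drops to a double bond and S1-C9 drops to a single bond. Several matters stay open. Does the path run in one go, or does an intermediate stand on the way? How far has each new bond come at the transition state? Does one partner hand electrons to the other?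

The course of the path can be settled straight away: the path runs in one stage. Now the geometry of the saddle point, where the optimised structure has 2.39 Å for C5-S1 and 2.44 Å for O8-C9 at the transition state. For comparison, the finished ring has C5-S1 measuring 1.78 Å at the product end of the path and O8-C9 measuring 1.45 Å.

Lengths alone leave the degree of bonding open, and a separate measure is needed. For that measure, the bond orders are of Wiberg's kind, in the IAO basis and the charges are IAO charges, at B3LYP-D3(BJ)/def2-SVP. The two new bonds show C5-S1 with a bond order of 0.31 at the transition state and O8-C9 with a bond order of 0.17. How much of the change does that represent? C5-S1 stands at 30% of its change in bond order, and O8-C9 stands at 18% of its change in bond order. Along the path O8-C9 lags behind C5-S1. And the bonds already in place? The saddle point holds C5-N3 with a bond order of 2.07 at the transition state, S1-C9 with a bond order of 1.54 and N3-O8 with a bond order of 1.41.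

Where between the two ends does this structure lie? On average the two forming bonds stand at 24% of their change in bond order, and this is an early transition state.

Which partner gives electrons, if either does? Two orbital gaps bear on this, and the gap from the HOMO of partner B to the LUMO of partner A at B3LYP-D3(BJ)/def2-SVP, 4.4 eV, is larger than the gap from the HOMO of partner A to the LUMO of partner B at B3LYP-D3(BJ)/def2-SVP, 4.0 eV. Orbitals describe only the separate partners, and the net charges are the next thing to check. The calculation finds a net charge of 0.01 e on partner A at the transition state and a net charge of -0.01 e on partner B at the transition state.

How high is the climb to this saddle point? The level is ωB97M-V/def2-TZVP//B3LYP-D3(BJ)/def2-SVP in the gas phase and the energies are given in electronic energy, unless something else is named; a barrier is counted from the complex of the two partners. The calculation gives a barrier of 11.4 kcal/mol in electronic energy above the complex of the two partners at ωB97M-V/def2-TZVP//B3LYP-D3(BJ)/def2-SVP in the gas phase. Where does the step end? For the whole step, the calculation arrives at a reaction energy in electronic energy between the minima at the two ends of the path at ωB97M-V/def2-TZVP//B3LYP-D3(BJ)/def2-SVP in the gas phase that comes to -36.6 kcal/mol.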